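Let us begin with what the forecaster had on the board: the structures, the bonds that change, the level and the medium. It had no number from the calculation, neither an energy nor a length. We write the step down as it was given: `CO/[CH:4]=[CH:2]/COC/[CH:7]=[CH:5]/[C:9](F)=[CH2:8]>>CO[C@@H:4]1[CH2:8][C:9](F)=[CH:5][C@H:7]2COC[C@H:2]21`. The step drawn here, read from left to right, is an intramolecular Diels-Alder reaction.

We read the drawing together. C4 carries the methoxy group and is double-bonded to C2. From C2 a tether of one carbon, an oxygen and another carbon runs to C7. C7 is double-bonded to C5, C5 is joined to C9, and C9 carries the fluorine and is double-bonded to the terminal methylene carbon C8. Two bonds form, C8-C4 and C7-C2. C9-C5 rises to a double bond. C8-C9 drops to a single bond, C5-C7 drops to a single bond and C4-C2 drops to a single bond. The product is a six-membered carbocycle fused to a five-membered ring that holds the oxygen.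

Now we follow the forecaster from these structures alone. The forecaster judged this pairing of an enol ether with a fluorinated diene to be poorly matched. It reasoned that the mismatch should push the barrier up. The tether should moderate the climb by holding the partners ready. Bringing the chain from its most extended minimum into the reactive shape would add to the climb. The forecaster concluded with one figure for the barrier.

Then the two new bonds. The forecaster expected C7-C2 to be the shorter one, since the short tether would constrain it and C2 should be the nucleophilic end of the enol ether. It expected C8-C4 to be noticeably longer, since C4 should be the less nucleophilic end. Both bonds should still be partial at the saddle point. The forecaster pictured a central transition state, midway between reactant and product.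

We turn to the calculation and fix our terms. The level is ωB97M-V/def2-TZVP//B3LYP-D3(BJ)/def2-SVP in the gas phase, the energies are given in electronic energy and a barrier is counted from the reactant at its lowest located minimum, unless something else is named. For this step the calculation gives a barrier that comes to 34.5 kcal/mol in electronic energy above the reactant at its lowest located minimum at ωB97M-V/def2-TZVP//B3LYP-D3(BJ)/def2-SVP in the gas phase. The blind forecast of 25.0 kcal/mol for the barrier in electronic energy above the reactant at its lowest located minimum at ωB97M-V/def2-TZVP//B3LYP-D3(BJ)/def2-SVP in the gas phase lies 9.5 kcal/mol under the calculated value. The step as a whole carries a -36.8 kcal/mol reaction energy in electronic energy between the reactant and the product, each at its lowest located minimum at ωB97M-V/def2-TZVP//B3LYP-D3(BJ)/def2-SVP in the gas phase.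

Let us go to the saddle point and take the new bond between C8 and C4. The optimised structure has a C8-C4 distance of 2.25 Å at the transition state. The forecast of 2.45 Å for C8-C4 is 0.20 Å longer than the calculated value. Its partner on the tethered side comes out with a C7-C2 distance of 2.18 Å. The forecast of 2.15 Å for C7-C2 is 0.03 Å shorter than the calculated value and counts as a hit. We set the two side by side on the board. C8-C4 at the transition state, 2.25 Å, is longer than C7-C2, 2.18 Å. For scale, the path ends with a C8-C4 distance of 1.53 Å at the product end of the path and a C7-C2 distance of 1.55 Å.

Distances are one way to look at these bonds, and we want a second. By bond order is meant the Wiberg bond order in the IAO basis, by charge the IAO charge, at B3LYP-D3(BJ)/def2-SVP. The bond order of C8-C4 at the transition state, 0.36, and that of C7-C2, 0.39, are about the same. The remaining bonds of the framework belong on the board as well, and the saddle point has C9-C5 with a bond order of 1.36 at the transition state and C8-C9 with a bond order of 1.46. Beside them stand C5-C7 with a bond order of 1.44 and C4-C2 with a bond order of 1.40.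

How far have the new bonds come? C8-C4 has covered 36% of the way to its product bond order, and C7-C2 has covered 40% of the way to its product bond order. The two forming bonds have made 38% of their change in bond order on average. C7-C2 and C8-C4 are about equally far along at the transition state. Over the whole route, the path runs in one stage, and along the path C7-C2 and C8-C4 change together.

Now the place of the saddle point on that route. The blind forecast that the transition state would be central does not hold: the transition state is early.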